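What do the drawn structures settle before any energy is asked for? Take the step as drawn: `Clc1cccc([C:3]#[N+:8][O-:7])c1.COC[C:6]#[CH:9]>>COC[c:6]1[o:7][n:8][c:3](-c2cccc(Cl)c2)[cH:9]1`. C3 carries the chlorinated benzene ring and is bound to N8, which carries O7. Of the two alkyne carbons, C6 carries the methoxymethyl group and C9 carries a hydrogen. Two bonds form, C3-C9 and O7-C6. The step drawn here, read from left to right, is a 1,3-dipolar cycloaddition of a nitrile oxide to an alkyne.

At the saddle point, the reacting atoms form a ring of five atoms. At which level was that structure found? The saddle point and the minima on both sides were optimised at B3LYP-D3(BJ)/def2-SVP, and every other level is a single-point energy on those geometries. What, then, has to be known? How high is the barrier at the level of the geometries, what does each other level give for this saddle point, and how far apart do those barriers stand?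

What follows is electronic energy at B3LYP-D3(BJ)/def2-SVP in the gas phase, with each barrier counted from the separated molecules, wherever nothing else is named. The calculation finds a barrier of 8.7 kcal/mol at B3LYP-D3(BJ)/def2-SVP in the gas phase, in electronic energy, above the separated molecules. What does a change of basis set give? The answer is a barrier of 6.6 kcal/mol at B3LYP-D3(BJ)/6-31G(d)//B3LYP-D3(BJ)/def2-SVP in the gas phase, in electronic energy, above the separated molecules. With that basis set kept and another functional in place, the result is a barrier of 11.9 kcal/mol at M06-2X/6-31G(d)//B3LYP-D3(BJ)/def2-SVP in the gas phase, in electronic energy, above the separated molecules. Two levels remain, and they share one basis set. The first of them yields a barrier of 10.8 kcal/mol at PBE0-D3(BJ)/def2-TZVP//B3LYP-D3(BJ)/def2-SVP in the gas phase, in electronic energy, above the separated molecules. The second yields a barrier of 12.9 kcal/mol at ωB97M-V/def2-TZVP//B3LYP-D3(BJ)/def2-SVP in the gas phase, in electronic energy, above the separated molecules.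

And the reaction energy, taken in the same order? The starting figure is a -83.4 kcal/mol reaction energy at B3LYP-D3(BJ)/def2-SVP in the gas phase, in electronic energy, between the separate, relaxed molecules of the two sides. The change of basis set brings a -87.1 kcal/mol reaction energy at B3LYP-D3(BJ)/6-31G(d)//B3LYP-D3(BJ)/def2-SVP in the gas phase, in electronic energy, between the separate, relaxed molecules of the two sides. The other functional on that basis set brings a -90.7 kcal/mol reaction energy at M06-2X/6-31G(d)//B3LYP-D3(BJ)/def2-SVP in the gas phase, in electronic energy, between the separate, relaxed molecules of the two sides. The third entry is a -86.6 kcal/mol reaction energy at PBE0-D3(BJ)/def2-TZVP//B3LYP-D3(BJ)/def2-SVP in the gas phase, in electronic energy, between the separate, relaxed molecules of the two sides. The fourth is a -86.7 kcal/mol reaction energy at ωB97M-V/def2-TZVP//B3LYP-D3(BJ)/def2-SVP in the gas phase, in electronic energy, between the separate, relaxed molecules of the two sides.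

How far does each barrier stand from that of the geometry's own level? Start with the basis set: in electronic energy in the gas phase, the change from B3LYP-D3(BJ)/def2-SVP to B3LYP-D3(BJ)/6-31G(d)//B3LYP-D3(BJ)/def2-SVP lowers the barrier, counted from the separated molecules, by 2.1 kcal/mol. Now the other functional on that basis set: in electronic energy in the gas phase, the change from B3LYP-D3(BJ)/def2-SVP to M06-2X/6-31G(d)//B3LYP-D3(BJ)/def2-SVP raises the barrier, counted from the separated molecules, by 3.2 kcal/mol. Of the pair that shares a basis set, take the first: in electronic energy in the gas phase, the change from B3LYP-D3(BJ)/def2-SVP to PBE0-D3(BJ)/def2-TZVP//B3LYP-D3(BJ)/def2-SVP raises the barrier, counted from the separated molecules, by 2.1 kcal/mol. For the second of the pair, in electronic energy in the gas phase, the change from B3LYP-D3(BJ)/def2-SVP to ωB97M-V/def2-TZVP//B3LYP-D3(BJ)/def2-SVP raises the barrier, counted from the separated molecules, by 4.2 kcal/mol.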